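Bonds to make and break: in `C[C:9](=O)[CH:2](O)[N:7]=[C:5]=O>>C[C:9](=O)[C:5](=O)/[N:7]=[CH:2]\O`, C5-C9 has to form and C9-C2 has to break. What is called its class here: steps of two public data sets, computed anew, whose bonds form, break and change in order between the same elements and in the same pattern as this one's.

The starting molecule, `C[C:9](=O)[CH:2](O)[N:7]=[C:5]=O`, is a short open chain with no ring in it. Its C2 has four different neighbours: a hydrogen, a hydroxy group, the carbonyl carbon C9 and the nitrogen N7. C9 carries a methyl group and a doubly bonded oxygen. That is an acetyl group, held to C2 by the bond that has to go. N7 belongs to an isocyanate group: it is doubly bonded to C5, and C5 is doubly bonded to its own oxygen. C5 is thus the middle carbon of a run of nitrogen, carbon and oxygen, with two double bonds and no hydrogen on it.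

The step is a shift of the acetyl group from C2 to C5, with C9 as the atom that changes partners. C9 keeps its methyl group and its oxygen. The hydroxy group and the hydrogen stay on C2, the oxygen stays on C5, and no hydrogen moves in this step. N7 stays bonded to both C2 and C5. Four atoms take part, C2, C5, C9 and N7, and at the transition state they form a ring of four atoms.

The product, `C[C:9](=O)[C:5](=O)/[N:7]=[CH:2]\O`, has the new C5-C9 bond, which joins two carbonyl carbons directly. C2-N7 rises to a double bond and C5-N7 drops to a single bond. C2, with its hydrogen and hydroxy group, is now a carbon of a carbon-nitrogen double bond, and C5 is a carbonyl carbon held between C9 and N7.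

Gas phase, electronic energies, barriers from the minimum at the reactant end of the path; the geometries come from B3LYP-D3(BJ)/def2-SVP. This step's barrier is 82.1 kcal/mol at M06-2X/def2-TZVP and 82.2 kcal/mol at ωB97M-V/def2-TZVP: it moves by +0.1 kcal/mol. Its class, 135 steps computed alike, has a median of +0.7 kcal/mol for that change, with eight of ten from -1.7 kcal/mol to +2.5 kcal/mol: this step lies inside that span. What to allow for on a next step of this class computed alike: 2.4 kcal/mol around the barrier at M06-2X/def2-TZVP with the class's median added, as in eight of ten or more of these steps. This step's own sum, 82.8 kcal/mol, misses its barrier at ωB97M-V/def2-TZVP by 0.6 kcal/mol: within the allowance; without the median added the miss is 0.1 kcal/mol; this step is itself among the 135 steps counted.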